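The groups on the reacting atoms can be read directly from the reaction as drawn, `C[C@@:7]1(C=O)[CH2:2][C:1](=O)[O:5]1>>C[C:7](C=O)=[CH2:2].O=[C:1]=[O:5]`. The step drawn here, read from left to right, is a loss of carbon dioxide from a beta-lactone ([2+2] cycloreversion to an alkene). The reactant is a cyclic ester with a four-membered ring that runs through C7, C2, C1 and O5. C7 is a stereocentre and carries four different substituents: a methyl group, a formyl group, the ring methylene C2 and the ring oxygen O5. C2 bears two hydrogens and lies between C7 and C1. C1 is the carbonyl carbon of the ester: it holds an exocyclic oxygen by a double bond and is singly bonded to C2 and O5. O5 links C1 to C7. The formyl group stands directly on C7, and its carbonyl carbon lies one bond away from that reacting centre. The methyl group and the formyl group both remain attached to C7 on the product side of the drawing.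

Two bonds break, C2-C1 and C7-O5, and these are opposite edges of the ring. The other two ring bonds remain and change their order. C2-C7 rises to a double bond, which makes C2 a terminal methylene and leaves C7 with the methyl group and the formyl group, in an unsaturated aldehyde with its new double bond next to the formyl carbon. The stereocentre at C7 is gone. O5-C1 rises to a double bond, and C1 then bears two doubly bonded oxygens in carbon dioxide.

Both barriers are electronic energies in the gas phase, counted from the reactant at its lowest located minimum, on geometries from B3LYP-D3(BJ)/def2-SVP. This step's barrier is 43.0 kcal/mol at M06-2X/def2-TZVP and 41.8 kcal/mol at ωB97M-V/def2-TZVP: it moves by -1.2 kcal/mol. The 167 steps of its class computed alike show -0.6 kcal/mol in the median for that change, eight of ten between -1.2 kcal/mol and 0.0 kcal/mol: this step lies at the lower edge of that span. A next step of this class computed alike: its barrier at M06-2X/def2-TZVP plus the class's median, give or take 0.6 kcal/mol, is what to expect at ωB97M-V/def2-TZVP: it held in eight of ten or more of these steps. For this step the sum is 42.4 kcal/mol and the barrier at ωB97M-V/def2-TZVP 41.8 kcal/mol: 0.6 kcal/mol apart, within the allowance; with nothing added the two barriers lie 1.2 kcal/mol apart; this step is one of the 167 steps counted.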